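Start with the groups around the reacting atoms in the drawing: `C/[CH:6]=[N:1]\C[CH2:7][O:4]O>>C[CH:6]([N:1]1C[CH2:7]1)[O:4]O`. A carbon-nitrogen bond forms, a carbon-oxygen bond forms, a carbon-oxygen bond breaks and a carbon-nitrogen double bond becomes a single bond: this pattern the step shares with the other members of its class, steps that start from one molecule, all from a public data set, all recomputed alike. The sorting looks at the changing bonds and at which of them share an atom, at nothing beyond in the molecule; the members hold up to 9 non-hydrogen atoms.

The starting molecule is an imine. C6 is the imine carbon and carries a methyl group and one hydrogen. N1, the imine nitrogen, carries a two-carbon chain: a methylene group bound to N1, then C7, a second methylene group. C7 bears O4, the inner oxygen of a hydroperoxide group, whose outer oxygen carries a hydrogen. The C7-O4 bond breaks and C6-O4 forms, so the hydroperoxide group changes carbon. C7-N1 forms in the same step, and C6-N1 drops to a single bond. At the saddle point, C6, N1, C7 and O4 make up a ring of four atoms.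

The product holds a new three-membered ring, an aziridine, made of N1, C7 and the methylene carbon between them. The ring nitrogen N1 carries C6, which now bears the methyl group, one hydrogen and the hydroperoxide group.

The geometries come from B3LYP-D3(BJ)/def2-SVP; the barriers, electronic energies in the gas phase, count from the minimum at the reactant end of the path. 77.5 kcal/mol at M06-2X/def2-TZVP, 73.7 kcal/mol at ωB97M-V/def2-TZVP: this step's barrier moves by -3.8 kcal/mol between the two. That move has a median of -2.6 kcal/mol in its class (74 steps computed alike) and runs from -3.7 kcal/mol to -1.8 kcal/mol in eight of ten: this step lies under the lower end of that span. What carries over to a next step computed alike is the barrier at M06-2X/def2-TZVP plus the class's median, with an allowance of 1.1 kcal/mol, as an estimate of the barrier at ωB97M-V/def2-TZVP: in the class itself that held for eight of ten or more of the steps. This step's own barriers, 77.5 kcal/mol at M06-2X/def2-TZVP and 73.7 kcal/mol at ωB97M-V/def2-TZVP, differ by 3.8 kcal/mol; the class's median added gives a sum of 74.9 kcal/mol, 1.2 kcal/mol away: outside the allowance. This step is itself among the 74 steps counted.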